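Start with the neighbours of the bond you are about to turn, and keep this drawing in front of you: `c1c(-c2[n:2][c:3]3n(n[c:5]([NH2:4])[c:6]3-[c:1]3[c:7]([CH3:10])nn(C)[cH:8]3)cc2)cc2c(C(N(C2)[C@H](C2CC2)C)=O)c1C(F)(F)F`. Of the four atoms beside the axis, C8 bears a hydrogen, C7 bears a methyl group, C3 belongs to a fused ring and C5 bears an amino group. What kind of step is this? The step is a rotation around the bond between two aromatic rings, through the flat form. C1 sits in a pyrazole ring, C6 sits in a five-membered ring of the fused system, and C1-C6 is the bond that turns. Behind both geometries and energies stands the neural network potential OrbMol v2.

The forecaster saw the drawing alone and began with the two five-membered rings, which splay their neighbouring substituents outward and leave the crowding across this bond milder than in a comparable six-membered biaryl. Both rings seemed electron-rich and ready to conjugate, and that pulled the pair toward flatness. In the flat form, the forecaster pointed the methyl hydrogen H10 toward the bare lone pair of N2, a gentle and perhaps weakly attractive contact. The main clash was H8 against H4, yet the amino group could tilt away and its hydrogens could bend out of plane. This seemed the easier of the two flat crossings, as the opposite one pushed the methyl into the amino group. The forecaster therefore pictured a shallow minimum with a moderate twist and a small barrier, with the conjugation regained in the plane offsetting most of the strain.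

Now turn to the calculation. The potential was built to copy ωB97M-V with def2-TZVPD. How far do the rings turn against each other? In the first minimum the twist of one ring against the other is about 45°, at the transition state 10°, in the second minimum about 55°. For the twist at the start the guess was 35°, about 10° too narrow. Which atoms meet at the crossing? At the transition state C7 faces C3 and C8 faces C5. At the saddle point the torsion angle C7-C1-C6-C5 comes to 168°. How tight do the two edges get? Where C7 passes C3, H10···N2 closes to 2.62 Å at the transition state. On the edge where C8 faces C5, the closest contact at the saddle point is H8···H4 at 1.98 Å. What of the bond itself? C1-C6 is 1.46 Å at all three points. And the angle at C6? At the transition state the angle C1-C6-C3 comes to 131°; it is 129° in the first minimum and 128° in the second minimum. How tall is the barrier? The zero is the starting form, with gas-phase electronic energy. The rings cross a saddle point 5.0 kcal/mol above the start. The barrier belongs to a single initial conformer. On the barrier the forecaster named 2.0 kcal/mol, which is 3.0 kcal/mol too low. The second minimum sits 1.2 kcal/mol above the first. That leaves a return barrier of 3.8 kcal/mol. Only this passage was computed, not the one that brings C7 past C5.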